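`N#[C:6][C@H:5](O)[C:3](=O)[OH:9]`

Reading the drawing: C5 is a stereocentre carrying one hydrogen, a hydroxyl group, the cyano group through C6 and the carboxylic acid group through C3. Next door, C3 holds a carbonyl oxygen and the acid's hydroxyl oxygen O9, and C6 holds its nitrogen by a triple bond. The reaction as drawn: `N#[C:6][C@H:5](O)[C:3](=O)[OH:9]>>O=[C:3]=[CH:5]O.N#[C:6][OH:9]`. A carbon-oxygen bond forms, a carbon-carbon bond breaks, a carbon-oxygen bond breaks and a carbon-carbon single bond becomes a double bond: this step and the other members of its class, steps that start from one molecule, taken from two public data sets and computed anew, share this pattern of bonds. Membership goes by the changing bonds and by which of them share an atom, not by what else the molecule bears; the largest member has 10 non-hydrogen atoms.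

The starting material is a single molecule, a carboxylic acid whose neighbouring carbon C5 is also a cyanohydrin carbon. The reacting atoms are C3, C5, C6 and O9, linked in a chain as drawn: O9 on C3, C3 on C5, C5 on C6. O9 and C6 are the two ends of that chain, and O9-C6 is the bond that forms between them. C5-C6 breaks and C3-O9 breaks in the same step, and C5-C3 rises to a double bond. At the saddle point these atoms form a ring of four atoms. The one molecule becomes two. One is a ketene: C3 now bears two double bonds, to its carbonyl oxygen and to C5, and C5 bears a hydrogen and the hydroxyl group. The other is cyanic acid: C6 now bears O9, with its hydrogen, in place of C5.

In this class one molecule passes through the saddle point; its barriers here are measured from the minimum at the reactant end of the path, at B3LYP-D3(BJ)/def2-SVP, gas phase, on that level's own geometries and harmonic frequencies. At absolute zero the vibrations still hold energy, the zero-point energy; its change up to the saddle point corrects the electronic barrier. This step's barrier is 83.1 kcal/mol in electronic energy and 80.3 kcal/mol with zero-point energy: a correction of -2.8 kcal/mol. Four in five of 325 counted steps of the class show a correction from -4.3 kcal/mol to -2.0 kcal/mol, median -3.1 kcal/mol; this step's correction lies inside that range. To estimate a further step of this class, take 3.1 kcal/mol off its electronic barrier and expect to be within 1.2 kcal/mol, as for at least four in five counted steps. The rule's answer for this step is 80.0 kcal/mol, the calculated barrier 80.3 kcal/mol; they part by 0.3 kcal/mol: inside the margin.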